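`C[N:9]([C:1](c1ccncc1)=[O:4])[SiH:5](C)C`

Which bonds among Si5, N9 and O4 have to be made and broken in `C[N:9]([C:1](c1ccncc1)=[O:4])[SiH:5](C)C>>C/[N:9]=[C:1](\c1ccncc1)[O:4][SiH:5](C)C`?

As drawn, from left to right, this step is a 1,3-shift of a silyl group from nitrogen to oxygen. Si5-O4 forms and Si5-N9 breaks.

What is the reactant? It is a tertiary amide of a pyridine carboxylic acid. N9 carries three groups: a methyl group, the silyl group through Si5, and the carbonyl carbon C1. C1 carries O4 by a double bond and a pyridine ring, joined through the ring carbon opposite the ring nitrogen.

What sits on the silicon? Si5 bears two methyl groups and one hydrogen beside its bond to N9.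

What is new in the product? It is a silyl imidate. N9-C1 rises to a double bond and C1-O4 drops to a single bond, with O4 now linking C1 to Si5. N9 bears the methyl group beside its double bond to C1. As drawn, that methyl group and O4 stand on opposite sides of the double bond.

On geometries from B3LYP-D3(BJ)/def2-SVP throughout: electronic energies in the gas phase, with barriers from the reactant at its lowest located minimum.

At B3LYP-D3(BJ)/def2-SVP this step's barrier is 14.9 kcal/mol, at B3LYP-D3(BJ)/def2-TZVP 14.8 kcal/mol: a move by -0.1 kcal/mol. Of its class 185 steps are computed alike: for them that move has a median of -0.5 kcal/mol, and eight of ten lie between -0.9 kcal/mol and -0.2 kcal/mol: this step lies over the upper end of that span. In eight of ten or more of these steps the class's median, added to the barrier at B3LYP-D3(BJ)/def2-SVP, gave the barrier at B3LYP-D3(BJ)/def2-TZVP to within 0.4 kcal/mol: on a next step of the class computed alike allow for that much. This step itself: 14.9 kcal/mol at B3LYP-D3(BJ)/def2-SVP against 14.8 kcal/mol at B3LYP-D3(BJ)/def2-TZVP, 0.1 kcal/mol apart; with the median added 14.4 kcal/mol, 0.4 kcal/mol apart: within the allowance; here the barrier at B3LYP-D3(BJ)/def2-SVP taken as it is lies nearer than the sum; the allowance is the greater distance from the median to an end of the span, so a step past the end nearer the median may still lie within it. This step is one of the 185 steps counted.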